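Which bonds have to be made and broken in `CC/[CH:5]=[CH:9]/[CH:4]=[CH2:7].c1cc(C[CH:1]=[O:2])co1>>CC[C@@H:5]1[CH:9]=[CH:4][CH2:7][O:2][C@@H:1]1Cc1ccoc1`? You make two new ones, C5-C1 and C7-O2. Nothing in the drawing breaks outright. C1-O2 drops to a single bond. C5-C9 drops to a single bond, and C4-C7 drops to a single bond as well. C9-C4 rises to a double bond.

Now look at the ends that meet. C5 carries the ethyl group, C7 is the methylene end of the chain, C1 is the carbonyl carbon and O2 is its oxygen. In the product, C5, C9, C4, C7, O2 and C1 make a six-membered ring. As drawn, from left to right, this step is a hetero-Diels-Alder reaction of a diene with a heterodienophile.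

Where do the structures come from? The saddle point and the minima on both sides were optimised at B3LYP-D3(BJ)/def2-SVP in the gas phase. At that saddle point the reacting atoms form a ring of six atoms, and its shape is endo. Every other level you meet today is a single-point energy on those structures.

So two questions are open. How high is the barrier, and how far does the number differ from level to level?

Energies are given in electronic energy at B3LYP-D3(BJ)/def2-SVP in the gas phase and a barrier is counted from the separated molecules, unless something else is named. Reaching the saddle point from the two molecules costs a 19.4 kcal/mol barrier above the separated molecules, in electronic energy at B3LYP-D3(BJ)/def2-SVP in the gas phase. And the whole step? For that you have a -24.7 kcal/mol reaction energy between the separate, relaxed molecules of the two sides, in electronic energy at B3LYP-D3(BJ)/def2-SVP in the gas phase.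

What happens if you take the dispersion term away? The calculation then gives a 31.4 kcal/mol barrier above the separated molecules, in electronic energy at B3LYP/def2-SVP//B3LYP-D3(BJ)/def2-SVP in the gas phase. The step as a whole comes out as a -16.5 kcal/mol reaction energy between the separate, relaxed molecules of the two sides, in electronic energy at B3LYP/def2-SVP//B3LYP-D3(BJ)/def2-SVP in the gas phase. At B3LYP-D3(BJ)/def2-SVP, in electronic energy, the D3(BJ) dispersion term lowers the barrier, counted from the separated molecules, by 12.0 kcal/mol.

Next, put the dispersion term back and change the basis set alone. What do you find? The saddle point now stands at a 23.4 kcal/mol barrier above the separated molecules, in electronic energy at B3LYP-D3(BJ)/def2-TZVP//B3LYP-D3(BJ)/def2-SVP in the gas phase. For the whole step you read a -17.9 kcal/mol reaction energy between the separate, relaxed molecules of the two sides, in electronic energy at B3LYP-D3(BJ)/def2-TZVP//B3LYP-D3(BJ)/def2-SVP in the gas phase. Set side by side, set against B3LYP-D3(BJ)/def2-SVP, B3LYP-D3(BJ)/def2-TZVP//B3LYP-D3(BJ)/def2-SVP raises the barrier, counted from the separated molecules, by 4.0 kcal/mol; both barriers are in electronic energy in the gas phase.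

Now a different functional on that basis set: what does M06-2X/def2-TZVP say? Its barrier is a 25.3 kcal/mol barrier above the separated molecules, in electronic energy at M06-2X/def2-TZVP//B3LYP-D3(BJ)/def2-SVP in the gas phase. Its figure for the step is a -26.0 kcal/mol reaction energy between the separate, relaxed molecules of the two sides, in electronic energy at M06-2X/def2-TZVP//B3LYP-D3(BJ)/def2-SVP in the gas phase. Again side by side, set against B3LYP-D3(BJ)/def2-SVP, M06-2X/def2-TZVP//B3LYP-D3(BJ)/def2-SVP raises the barrier, counted from the separated molecules, by 5.9 kcal/mol; both barriers are in electronic energy in the gas phase.

Last, go back to the basis set you started from and take one more functional. Here you have a 17.9 kcal/mol barrier above the separated molecules, in electronic energy at PBE0-D3(BJ)/def2-SVP//B3LYP-D3(BJ)/def2-SVP in the gas phase. The step comes out as a -32.8 kcal/mol reaction energy between the separate, relaxed molecules of the two sides, in electronic energy at PBE0-D3(BJ)/def2-SVP//B3LYP-D3(BJ)/def2-SVP in the gas phase. And the shift? Set against B3LYP-D3(BJ)/def2-SVP, PBE0-D3(BJ)/def2-SVP//B3LYP-D3(BJ)/def2-SVP lowers the barrier, counted from the separated molecules, by 1.5 kcal/mol; both barriers are in electronic energy in the gas phase.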